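`C/[N:7]=[C:6](\c1cc(F)cc(F)c1)[O:3][c:2]1ccccc1`

C2-N7 has to be made and C2-O3 has to be broken in this reaction: `C/[N:7]=[C:6](\c1cc(F)cc(F)c1)[O:3][c:2]1ccccc1>>C[N:7]([C:6](c1cc(F)cc(F)c1)=[O:3])[c:2]1ccccc1`. The step drawn here, read from left to right, is a Chapman rearrangement.

What is the molecule on the left? It is an imidate, neutral as drawn, with no formal charge on any atom. C6 has a double bond to N7 and a single bond to O3, and O3 has a single bond to C2.

What sits at these atoms? C2 is a carbon of a phenyl ring that bears no other group. N7 carries a methyl group. C6 carries a difluorophenyl ring, whose two fluorines each stand meta to the ring carbon bonded to C6.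

Which atom changes its partner? C2 passes from O3 to N7, and the phenyl ring comes with it. O3 is left with C6 as its one partner.

What becomes of the links around C6? O3-C6 rises to a double bond, and C6-N7 drops to a single bond.

What is the molecule on the right? It is an amide, also neutral as drawn, and an isomer of the molecule on the left. Its nitrogen, N7, is bonded to three carbons: the carbonyl carbon C6, the phenyl carbon C2 and the methyl carbon.

Electronic energies in the gas phase are used throughout; the geometries come from B3LYP-D3(BJ)/def2-SVP and stay the same at both levels; reaction energies are differences between the reactant and the product, each at its lowest located minimum.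

At B3LYP-D3(BJ)/def2-SVP this step's reaction energy is -22.4 kcal/mol; at ωB97M-V/def2-TZVP it is -20.5 kcal/mol, a shift of +1.9 kcal/mol.

Over 151 counted steps of this class, the shift has its median at +1.2 kcal/mol; 0.0 kcal/mol to +2.1 kcal/mol holds eight of ten; among those counted, this step lies inside that span.

On a further step of the class, the class's rule gives its reaction energy at ωB97M-V/def2-TZVP as the one at B3LYP-D3(BJ)/def2-SVP plus 1.2 kcal/mol, usually to within 1.2 kcal/mol (how far the span above reaches from its median); that margin is on the change of level alone.

On this step: -22.4 kcal/mol plus 1.2 kcal/mol gives -21.2 kcal/mol; the value computed at ωB97M-V/def2-TZVP is -20.5 kcal/mol, a gap of 0.7 kcal/mol, inside the margin.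

How often such an estimate holds was counted on some computed cases of the class; for further cases it may hold less often.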